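`C/[N:2]=[C:3](\c1ccc(-c2ccccc2)cc1)[N:9]=[N+:6]=[N-:7]`

A methyl group sits on N2 and a biphenyl group, attached through the para position of its inner ring, sits on C3 in the reaction as drawn: `C/[N:2]=[C:3](\c1ccc(-c2ccccc2)cc1)[N:9]=[N+:6]=[N-:7]>>C[n:2]1[c:3](-c2ccc(-c3ccccc3)cc2)[n:9][n:6][n:7]1`. The step drawn here, read from left to right, is an azide-tetrazole ring closure.

The left-hand molecule is an open chain. N2 is an imine nitrogen, double-bonded to C3, and C3 also carries the azide through N9. That azide is a line of three nitrogens, N9, N6 and N7, with a formal plus charge on N6 and a formal minus charge on N7, the free end of the line. N7 carries no group of any kind, on either side of the arrow.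

The right-hand molecule contains a five-membered ring of one carbon and four nitrogens, and it has no formal charges as drawn. The one new bond is N2-N7, which closes the ring. No bond between two atoms is gone. With the ring written in alternating single and double bonds, N2-C3 and N9-N6 drop to single bonds and C3-N9 rises to a double bond. N2 now has three neighbours: the methyl carbon, C3 and N7. N7 has two neighbours where it had one. The methyl group and the biphenyl group stand on adjacent ring atoms, N2 and C3.

Reaction energies are differences between the reactant and the product, each at its lowest located minimum; both levels are run on one set of geometries, from B3LYP-D3(BJ)/def2-SVP; the energies are electronic, in the gas phase. For this step the calculation gives a reaction energy of -17.9 kcal/mol at B3LYP/def2-SVP and of -18.2 kcal/mol at B3LYP-D3(BJ)/def2-SVP: a shift of -0.3 kcal/mol. Within the class, over 401 counted steps, the median shift is -0.8 kcal/mol and eight of ten fall between -1.2 kcal/mol and -0.3 kcal/mol; among those counted, this step lies at the upper end of that span. For a further step of this class, take 0.8 kcal/mol off its reaction energy at B3LYP/def2-SVP to estimate the one at B3LYP-D3(BJ)/def2-SVP; the margin is 0.5 kcal/mol (how far the span above reaches from its median); it is the shift's spread that the margin measures: how near either level comes to the true value is another matter. On this step: -17.9 kcal/mol less 0.8 kcal/mol gives -18.7 kcal/mol, where B3LYP-D3(BJ)/def2-SVP gives -18.2 kcal/mol, 0.5 kcal/mol away, inside the margin.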